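The ring of four atoms in which the bonds change at the saddle point belongs to this reaction: `O=[C:1]=[N:9]C(O)O.[H][H]>>O=[CH:1][NH:9]C(O)O`. Its members are C1 and N9 of `O=C=NC(O)O`, with Ha and Hb of `[H][H]`.

What has to happen in that ring? Reading the two sides of the drawing, Ha-Hb breaks, while C1-Hb and N9-Ha form as new bonds. The C1-N9 double bond drops to a single bond. Both hydrogens arrive in one molecule and end on different atoms: Hb on C1 and Ha on N9. The carbon bearing the two hydroxyl groups stays outside the ring.

At which level was this geometry found? The saddle point and the minima on both sides were optimised at B3LYP-D3(BJ)/def2-SVP in the gas phase. Two further levels, B3LYP/def2-SVP and ωB97M-V/def2-TZVP, are single points on those geometries.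

How far does the barrier differ from level to level? An energy now needs its convention: barriers are counted from the separated molecules; unless something else is named they are given in electronic energy, in the gas phase, at B3LYP-D3(BJ)/def2-SVP. Take the single point whose name stands closest to that of the geometry's own level. Going from B3LYP-D3(BJ)/def2-SVP to B3LYP/def2-SVP//B3LYP-D3(BJ)/def2-SVP, in electronic energy in the gas phase, raises the barrier, counted from the separated molecules, by 1.9 kcal/mol. The other single point carries a different functional and a different basis set. Going from B3LYP-D3(BJ)/def2-SVP to ωB97M-V/def2-TZVP//B3LYP-D3(BJ)/def2-SVP, in electronic energy in the gas phase, raises the barrier, counted from the separated molecules, by 2.5 kcal/mol.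

How high is the barrier itself at each of the three levels? Beginning with the geometry's own level and keeping the same order, the barrier in electronic energy above the separated molecules in the gas phase, always with the saddle point and the minima on both sides as optimised at B3LYP-D3(BJ)/def2-SVP, comes to 57.7 kcal/mol at B3LYP-D3(BJ)/def2-SVP, 59.6 kcal/mol at B3LYP/def2-SVP and 60.2 kcal/mol at ωB97M-V/def2-TZVP.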